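`O=c1o[cH:2][c:5](Cl)[cH:4][cH:3]1.[CH:7]#[CH:6]>>O=C1O[C@H:2]2[C:5](Cl)=[CH:4][C@@H:3]1[CH:7]=[CH:6]2`

`O=c1o[cH:2][c:5](Cl)[cH:4][cH:3]1.c1csc([C:6]#[CH:7])c1>>O=C1O[C@H:2]2[C:5](Cl)=[CH:4][C@@H:3]1[CH:7]=[C:6]2c1cccs1`

Taken from left to right as drawn, each of the two reactions is a Diels-Alder reaction of a 2-pyrone with an alkyne.

The single change between the two structures is the group on C6 of the alkyne: a hydrogen atom in the hydrogen member, a 2-thienyl group in the 2-thienyl member. On the left-hand side of each reaction stand two separate molecules. One is the same chlorinated pyrone in both members, its ring running from the ring oxygen through C2, C5, C4 and C3 to the carbonyl carbon, with the chlorine on C5. The other is the alkyne, with its triple bond between C6 and C7 and a hydrogen atom on C7. The right-hand side of each reaction is one molecule, a bicyclic lactone. It has two bonds that the left-hand side lacks: C3-C7 forms, and C2-C6 forms. No bond is gone outright; what is lost is bond multiplicity. C3-C4 drops to a single bond, C5-C2 drops to a single bond, and C4-C5 rises to a double bond. C7-C6, triple on the left, is double on the right. The 2-thienyl group is attached to C6 through the ring carbon next to its sulfur atom. On the left-hand side it stands on an alkyne carbon; on the right-hand side it stands on a carbon of a double bond, a carbon that is also bonded to C2. On both sides it sits directly on an atom whose bonds change.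

Reaction energies are ranked with their signs, the more negative being the lower, and not ranked at 1.0 kcal/mol or less apart; one definition serves both members: right-hand side less left-hand side, taken between the separate, relaxed molecules of the two sides; what is compared throughout is the reaction energy at B3LYP-D3(BJ)/def2-SVP in the gas phase; neither kind of energy has structures of its own: structures and harmonic frequencies are those of B3LYP-D3(BJ)/def2-SVP; in the free energies the temperature is 298.15 K and each molecule is an ideal gas at 1 atm; two molecules end as one in both reactions: translation and rotation are given up for vibration, a loss of entropy that the free energy counts and the electronic energy does not.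

The reaction energies in electronic energy are -40.8 kcal/mol (the hydrogen member) and -40.6 kcal/mol (the 2-thienyl member); with a difference of 0.2 kcal/mol no lower member is named.

In free energy the hydrogen member shows a reaction energy of -24.5 kcal/mol, the 2-thienyl member one of -22.7 kcal/mol; the difference comes to 1.8 kcal/mol, and the lower value belongs to the hydrogen member.

The difference, the 2-thienyl member's reaction energy less the hydrogen member's, is what a formal exchange would cost or give: the 2-thienyl member's reaction forwards together with the hydrogen member's backwards.

The shifts from electronic energy to free energy are +16.3 kcal/mol (the hydrogen member) and +17.9 kcal/mol (the 2-thienyl member); with its sign, the difference is +0.2 kcal/mol before and +1.8 kcal/mol after the change, 1.6 kcal/mol apart.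

For 533 counted pairs from 315 reactions of the class, a pair's difference changes by a median of 0.6 kcal/mol, against 17.9 kcal/mol for a reaction energy alone, both as sizes; in eight pairs out of ten the change is 1.9 kcal/mol or less; for the 414 pairs that can be ranked in electronic energy, the ranking in free energy is the same in 359, reversed in 2 and too close to call in 53; this pair is one of the pairs counted for the class.

In the case of one more pair from this class, the difference in electronic energy is kept as the estimate in free energy, with 1.9 kcal/mol either way covering eight cases out of ten; of the 414 ranked pairs the ranking survives in 359; one reaction energy alone shifts by 17.9 kcal/mol in the median, at least double the 0.6 kcal/mol of a difference; the counts compare one setting with the other and give no verdict on the harmonic treatment.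

Held against that rule, this pair's difference changes by 1.6 kcal/mol, within the rule's 1.9 kcal/mol; and a ranking is possible in free energy (the hydrogen member lower) but not in electronic energy.

How often such an estimate holds was counted on some computed cases of the class; for further cases it may hold less often.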